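The question is how high the barrier of the step `C[CH:4]=[C:6]=O.CC(C)(C)C=[C:1]=[O:8]>>CC(C)(C)/C=[C:1]1/[C@@H:4](C)[C:6](=O)[O:8]1` is, and from which zero and in which kind of energy that height is counted.

A methyl group sits on C4, the terminal carbon of the first ketene, and C4 is double-bonded to C6, which carries the oxygen. In the second ketene C1 is double-bonded to O8, and a tert-butyl group sits on the carbon next to C1. C4-C1 and C6-O8 are new bonds, while C4-C6 and C1-O8 each drop to a single bond. The product carries a four-membered ring. As drawn, from left to right, this step is a [2+2] cycloaddition of two ketenes to a 4-alkylidene beta-lactone (the diketene type).

The forecaster reasoned that the methyl group on C4 should help the C4-C1 bond form. It expected the tert-butyl group to raise the barrier somewhat and to take away part of the energy released. The forecaster argued that two electron-rich ketenes should combine less readily than the parent. It reasoned that the new ring should cost part of the driving force gained from trading two cumulated double bonds for two single bonds, an ester carbonyl and an exocyclic alkene. The forecaster judged that the uncatalysed step should face a real barrier and should run clearly downhill.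

Now the height. Energies are given in electronic energy at ωB97M-V/def2-TZVP//B3LYP-D3(BJ)/def2-SVP in the gas phase, unless something else is named, and a barrier is counted from the separated molecules. The calculation arrives at a barrier in electronic energy above the separated molecules at ωB97M-V/def2-TZVP//B3LYP-D3(BJ)/def2-SVP in the gas phase that comes to 18.3 kcal/mol. The blind forecast of 27.0 kcal/mol for the barrier in electronic energy above the separated molecules at ωB97M-V/def2-TZVP//B3LYP-D3(BJ)/def2-SVP in the gas phase was 8.7 kcal/mol too high.

The kind of energy comes next. Zero-point energy brings a barrier in electronic energy with zero-point energy above the separated molecules at ωB97M-V/def2-TZVP//B3LYP-D3(BJ)/def2-SVP in the gas phase that comes to 20.0 kcal/mol. Enthalpy gives a barrier in enthalpy above the separated molecules at ωB97M-V/def2-TZVP//B3LYP-D3(BJ)/def2-SVP in the gas phase that comes to 19.2 kcal/mol. Free energy gives a barrier in free energy (harmonic, 1 atm) above the separated molecules at ωB97M-V/def2-TZVP//B3LYP-D3(BJ)/def2-SVP in the gas phase that comes to 33.0 kcal/mol. The treatment of the low modes then brings a barrier in free energy (low modes after Grimme, 1 atm) above the separated molecules at ωB97M-V/def2-TZVP//B3LYP-D3(BJ)/def2-SVP in the gas phase that comes to 33.4 kcal/mol. A standard state names the pressure or concentration at which each molecule is taken when its free energy is counted. The other standard state gives a barrier in free energy (harmonic, 1 M) above the separated molecules at ωB97M-V/def2-TZVP//B3LYP-D3(BJ)/def2-SVP in the gas phase that comes to 31.1 kcal/mol and a barrier in free energy (low modes after Grimme, 1 M) above the separated molecules at ωB97M-V/def2-TZVP//B3LYP-D3(BJ)/def2-SVP in the gas phase that comes to 31.5 kcal/mol.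

The same saddle point also shows a barrier in electronic energy above the complex of the two partners at ωB97M-V/def2-TZVP//B3LYP-D3(BJ)/def2-SVP in the gas phase that comes to 21.1 kcal/mol. At the geometry level, counted from the complex of the two partners the barrier in electronic energy at B3LYP-D3(BJ)/def2-SVP in the gas phase is 3.8 kcal/mol higher than counted from the separated molecules. Keep basis-set superposition in mind: with a double-zeta basis, partners that sit close use each other's basis functions, so the complex and the saddle point both come out a few kcal/mol too low relative to the separated molecules.

That leaves where the step leads. The two sides show a -30.4 kcal/mol reaction energy in electronic energy between the separate, relaxed molecules of the two sides at ωB97M-V/def2-TZVP//B3LYP-D3(BJ)/def2-SVP in the gas phase. The path has a -27.6 kcal/mol reaction energy in electronic energy between the minima at the two ends of the path at ωB97M-V/def2-TZVP//B3LYP-D3(BJ)/def2-SVP in the gas phase. The path also carries a -26.5 kcal/mol reaction energy in electronic energy between the minima at the two ends of the path at B3LYP-D3(BJ)/def2-SVP in the gas phase. The blind forecast of -24.0 kcal/mol for the reaction energy in electronic energy between the separate, relaxed molecules of the two sides at ωB97M-V/def2-TZVP//B3LYP-D3(BJ)/def2-SVP in the gas phase was 6.4 kcal/mol too high.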